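Which bonds have to be made and broken in `CC(C)(C)C[C:4]#[CH:9].C[S:3][OH:2]>>CC(C)(C)C[C:4](=[CH2:9])[S@:3](C)=[O:2]`? Two bonds form, C9-H2 and C4-S3, and one breaks, O2-H2.

As drawn, from left to right, this step is a syn addition of a sulfenic acid to an alkyne over five centres, giving the vinyl sulfoxide.

What does the alkyne bring to the reacting atoms? It is a terminal alkyne. C9 is the end carbon of the triple bond and bears one hydrogen. C4 is the inner carbon and bears a methylene group, which in turn carries a tert-butyl group.

What does the acid bring? Its sulfur, S3, bears a methyl group and a single bond to O2. O2 bears H2, the hydrogen that the step hands over.

What is new in the product? C9-C4 drops from a triple to a double bond. C9 is now a methylene end with two hydrogens, the former H2 among them, and C4 bears S3 beside its methylene group. The sulfur-oxygen bond, drawn single in the acid, is drawn double in the sulfoxide. S3 bears a methyl group, C4 and O2, and the drawing gives it one defined configuration.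

Both barriers start from the separated molecules; B3LYP-D3(BJ)/def2-SVP is the level of geometries, harmonic frequencies and energies alike; the gases are ideal, 1 atm each, 298.15 K; in this class two molecules meet at the saddle point. To the electronic barrier are added the changes in zero-point energy and thermal enthalpy and the entropy term, which is minus the temperature times the change in entropy. A barrier of 18.1 kcal/mol in free energy stands beside this step's electronic barrier of 7.7 kcal/mol: the correction is +10.4 kcal/mol. By itself the entropy term is +12.6 kcal/mol: two molecules that moved freely are one unit at the saddle point, and that motion is now vibration. Four in five of 338 counted steps of the class show a correction from +9.4 kcal/mol to +12.2 kcal/mol, median +10.7 kcal/mol; this step's correction lies inside that range. With 10.7 kcal/mol added, the electronic barrier met the barrier in free energy within 1.5 kcal/mol in at least four of five counted steps; the same serves for a further step of the class. On this step the rule predicts 18.4 kcal/mol, the calculation finds 18.1 kcal/mol, 0.3 kcal/mol away, inside the margin.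

How often such an estimate holds was counted on some computed cases of the class; for further cases it may hold less often.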